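Take the drawing before any energy: `C[C-:8]([CH:6]=[CH2:9])[N+:4](c1ccc(Br)cc1)=[CH2:5]>>C[C:8]1=[CH:6][CH2:9][CH2:5][N:4]1c1ccc(Br)cc1`. C8 carries a methyl group and a vinyl group, whose atoms are C6 and C9, and it bears a formal negative charge. Its neighbour N4 bears a formal positive charge, a phenyl ring with a bromine atom para to the nitrogen, and a double bond to the methylene end C5.

The step drawn here, read from left to right, is a 1,5-electrocyclisation of a C-vinyl azomethine ylide.

What does the drawing demand of the bonds? C5-C9 forms. C8-C6 rises to a double bond, while N4-C5 and C6-C9 each drop to a single bond. The product holds a ring of five atoms, with the nitrogen as a member, and it carries no formal charges.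

The drawing leaves the energy open. How high is the saddle point between these two structures? And what must be specified before such a figure means anything: which kind of energy, counted from where, at what level, in what medium? Fix those terms now: unless something else is named, barriers are counted from the reactant at its lowest located minimum and given in electronic energy, in the gas phase, at ωB97M-V/def2-TZVP//B3LYP-D3(BJ)/def2-SVP. On that footing the step has a barrier that comes to 9.6 kcal/mol in electronic energy above the reactant at its lowest located minimum at ωB97M-V/def2-TZVP//B3LYP-D3(BJ)/def2-SVP in the gas phase.

A sceptic asks next how much of that figure belongs to the level alone. Does it stay put on unchanged geometries? In the calculation, level after level on the same structures (the saddle point and the minima on both sides, from B3LYP-D3(BJ)/def2-SVP), the barrier in electronic energy above the reactant at its lowest located minimum in the gas phase reads 11.0 kcal/mol at B3LYP-D3(BJ)/def2-SVP, 9.7 kcal/mol at B3LYP-D3(BJ)/6-31G(d), 11.8 kcal/mol at B3LYP-D3(BJ)/def2-TZVP and 9.6 kcal/mol at ωB97M-V/def2-TZVP.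

Each value can also be set against the level that supplied the geometries. In one comparison, in electronic energy in the gas phase, the change from B3LYP-D3(BJ)/def2-SVP to B3LYP-D3(BJ)/6-31G(d)//B3LYP-D3(BJ)/def2-SVP lowers the barrier, counted from the reactant at its lowest located minimum, by 1.3 kcal/mol. In the other, in electronic energy in the gas phase, the change from B3LYP-D3(BJ)/def2-SVP to B3LYP-D3(BJ)/def2-TZVP//B3LYP-D3(BJ)/def2-SVP moves the barrier, counted from the reactant at its lowest located minimum, by 0.8 kcal/mol: the two values count as about the same.

What about the surroundings, left out until now? Two solvents, each under two continuum models, put that to the test. For the first solvent, going from the gas phase to a conductor-like polarizable continuum model of acetonitrile at B3LYP-D3(BJ)/def2-SVP, in electronic energy, moves the barrier, counted from the reactant at its lowest located minimum, by 0.2 kcal/mol: the two values count as about the same, and going from the gas phase to the SMD (solvation model based on density) continuum model of acetonitrile at B3LYP-D3(BJ)/def2-SVP, in electronic energy, moves the barrier, counted from the reactant at its lowest located minimum, by 0.2 kcal/mol: the two values count as about the same. For the second, going from the gas phase to a conductor-like polarizable continuum model of toluene at B3LYP-D3(BJ)/def2-SVP, in electronic energy, moves the barrier, counted from the reactant at its lowest located minimum, by 0.1 kcal/mol: the two values count as about the same, and going from the gas phase to the SMD (solvation model based on density) continuum model of toluene at B3LYP-D3(BJ)/def2-SVP, in electronic energy, moves the barrier, counted from the reactant at its lowest located minimum, by 0.1 kcal/mol: the two values count as about the same.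

One question remains: where does the step lead once the ring has closed?

The step has a reaction energy of -46.9 kcal/mol in electronic energy between the minima at the two ends of the path at B3LYP-D3(BJ)/def2-SVP in the gas phase.

It also has a reaction energy of -52.6 kcal/mol in electronic energy between the minima at the two ends of the path at ωB97M-V/def2-TZVP//B3LYP-D3(BJ)/def2-SVP in the gas phase.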